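Question: for the rearrangement `C=[C:9](/[CH:5]=[O+:8]\[CH2-:1])[CH2:4]C>>C=[C:9]=[CH:5][O:8][CH2:1][CH2:4]C`, follow the path from the reactant end to the product end and say where the transition state lies, how the two carbon-carbon bonds stand there, and how high the barrier is.

Answer. Begin with the reactant as drawn, `C=[C:9](/[CH:5]=[O+:8]\[CH2-:1])[CH2:4]C`. C9 carries a terminal methylene group through a double bond, the ethyl group through C4, and the carbon C5. C5 is doubly bonded to O8, which bears a formal positive charge, and O8 is bonded to the methylene carbon C1, which bears a formal negative charge. In the product, `C=[C:9]=[CH:5][O:8][CH2:1][CH2:4]C`, both formal charges are gone. O8 is an ether oxygen between C5 and C1, C1 is bonded to C4, and C9 is the middle carbon of an allene. Reading the two drawings against each other, the ethyl group moves from C9 to C1. C1-C4 forms. C4-C9 breaks. C5-C9 rises to a double bond. The atoms C1, O8, C5 and C9 keep their chain throughout, and C4 passes from one end of this chain to the other.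

Three things are open. Where on the path does the transition state come? How do C1-C4 and C4-C9 stand relative to each other there? What does the migration cost?

Two conventions are needed for what comes next: the bond orders are of Wiberg's kind, in the IAO basis and the charges are IAO charges. Also, energies are given in electronic energy at B3LYP-D3(BJ)/def2-SVP in the gas phase, unless something else is named, and a barrier is counted from the minimum at the reactant end of the path.

The place to look at the start is the distance from C4 to each of its two partners, C9 and C1. In the calculation, 1% into the stretch of the path in which the bonds change, the electronic energy at B3LYP-D3(BJ)/def2-SVP in the gas phase stands at 18.5 kcal/mol above the minimum at the reactant end of the path; C1-C4 is 2.50 Å long (bond order 0.05), C4-C9 is 1.58 Å long (0.95).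

Next comes the top of the path and the question of its position. The computed path shows that the transition state comes at 49% of the stretch of the path in which the bonds change, and judged by how far the bond changes have come, the transition state is central. For the migrating carbon C4 at that place, C4-C9 and C1-C4 are about equally far along at the transition state. As to the shape of the profile, the path has a single stage.

Now the cost of the migration. The saddle point stands for a 43.7 kcal/mol barrier in electronic energy above the minimum at the reactant end of the path at B3LYP-D3(BJ)/def2-SVP in the gas phase. A single-point energy on the same geometries gives a 36.6 kcal/mol barrier in electronic energy above the minimum at the reactant end of the path at ωB97M-V/def2-TZVP//B3LYP-D3(BJ)/def2-SVP in the gas phase.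

What remains is the product end, where the same two distances from C4 are again the thing to look at, along with the energy. There, 97% into the stretch of the path in which the bonds change, the electronic energy at B3LYP-D3(BJ)/def2-SVP in the gas phase stands at 4.6 kcal/mol above the minimum at the reactant end of the path; C1-C4 is 1.74 Å long (bond order 0.93), C4-C9 is 2.38 Å long (0.05).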